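In the reactant `C/[CH:9]=[CH:8]/[CH2:6][SiH2:2]c1ccccc1Cl`, the silicon atom Si2 carries two hydrogens and a phenyl ring, and that ring bears a chlorine on the carbon adjacent to the one bonded to Si2. The fourth substituent on Si2 is the methylene carbon C6. C6 is joined by a single bond to C8, and C8 is joined by a double bond to C9. C8 carries one hydrogen; C9 carries one hydrogen and a methyl group. The double bond is drawn trans, with the methyl group and C6 on opposite sides of it. The three carbons C6, C8 and C9 make up the chain on which the reaction takes place, with silicon on one end and the methyl group on the other.

The reaction as drawn is `C/[CH:9]=[CH:8]/[CH2:6][SiH2:2]c1ccccc1Cl>>C[C@H:9]([CH:8]=[CH2:6])[SiH2:2]c1ccccc1Cl`. In this step, Si2-C9 forms and Si2-C6 breaks, while C6-C8 rises to a double bond and C8-C9 drops to a single bond. Silicon has then passed from one end of the chain to the other.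

The product `C[C@H:9]([CH:8]=[CH2:6])[SiH2:2]c1ccccc1Cl` is an isomer of the reactant. The two hydrogens and the chlorinated ring remain on Si2, and the chlorine remains on the same ring carbon. The methyl group remains on C9, which now holds four different substituents: the methyl group, a hydrogen, Si2 and C8. C9 is therefore a stereocentre, and the product is drawn as one of its two mirror-image forms. C8 keeps its hydrogen and, with C6, makes up a vinyl group that ends in a terminal methylene.

For this reaction's class there is a card, counted over 33 reactions that we computed ourselves; as drawn, each is a 1,3-silyl shift of an allylsilane, and each has a path that joins its two ends; all of them start from an (E)- or (Z)-3-substituted allylsilane with three hydrogens on silicon, an (E)-3-substituted allyldimethylsilane, or an (E)-crotylsilane with two hydrogens and an aryl or tert-butyl group on silicon; the card was counted without this reaction, of which the same holds. At ωB97M-V/def2-TZVP//B3LYP-D3(BJ)/def2-SVP in the gas phase, all energies are electronic; a barrier counts from the minimum at the reactant end of the path. From 45.4 kcal/mol to 49.9 kcal/mol run the middle eight tenths of the card's barriers; their median, 47.1 kcal/mol, is what the card estimates for this reaction. With each member left out in turn, the median of the others misses its barrier by 1.8 kcal/mol on the mean and comes within two kcal/mol for 76% of them. This reaction's calculated barrier is 48.0 kcal/mol. This barrier lies inside the span in which eight of ten of the card's barriers lie. The estimate missed by 0.9 kcal/mol, too low; that is smaller than the card's mean error of 1.8 kcal/mol. At the saddle point, Si2-C9 measures 2.29 Å to 2.40 Å in eight of ten of the card's reactions; the estimate, their median, is 2.36 Å, the calculated length 2.30 Å, 0.06 Å apart; Si2-C6 measures 2.33 Å to 2.49 Å in eight of ten of the card's reactions; the estimate, their median, is 2.37 Å, the calculated length 2.33 Å, 0.04 Å apart. Judged by how far the bond changes have come, the transition state is central.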